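What happens in this step, `C[C:10]1=[CH:6][C@@:11]2(C3CCCC3)[N:8]=[N:2][C@@H:1]1[N:9]=[N:5]2>>C[c:10]1[cH:1][n:2][n:8][c:11](C2CCCC2)[cH:6]1.[N:5]#[N:9]`, and how high is its barrier?

Start at the two bridgehead carbons, where the bonds that break sit. C1 bears one hydrogen and C11 bears a cyclopentyl group. C10, the neighbour of C1, bears a methyl group, and C6, the neighbour of C11, bears one hydrogen.

The step drawn here, read from left to right, is a retro-Diels-Alder loss of dinitrogen from the bicyclic adduct of an azine and an alkyne.

The reactant, `C[C:10]1=[CH:6][C@:11]2(C3CCCC3)[N:5]=[N:9][C@H:1]1[N:2]=[N:8]2`, is a bicycle in which three bridges of two atoms each link C1 and C11. One bridge is C10 and C6, joined by a double bond. The second is N2 and N8, and the third is N9 and N5, each also joined by a double bond. Two bonds break, C1-N9 and N5-C11, and that third bridge comes away as dinitrogen, `[N:5]#[N:9]`, with N9-N5 rising to a triple bond. What remains is `C[c:10]1[cH:1][n:2][n:8][c:11](C2CCCC2)[cH:6]1`, a new pyridazine ring in which C1 bears its hydrogen and C11 its cyclopentyl group, each with two ring neighbours. In this ring C1-N2, C1-C10, C11-N8 and C11-C6 gain double-bond character, while N8-N2 and C10-C6, drawn double in the reactant, become aromatic ring bonds.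

The two barriers told here count from the reactant at its lowest located minimum; in this class one molecule passes through the saddle point; all at B3LYP-D3(BJ)/def2-SVP, geometries and harmonic frequencies too, as an ideal gas at 298.15 K and 1 atm. The Gibbs free energy of activation is the electronic barrier plus the changes in zero-point energy and thermal enthalpy, plus the entropy term, which is minus the temperature times the change in entropy. This step's barrier goes from 1.1 kcal/mol in electronic energy to 0.3 kcal/mol in free energy: by -0.8 kcal/mol. Taken alone the entropy term amounts to -0.1 kcal/mol; with one molecule, translation is kept and rotation nearly so, and what changes is vibration. 53 steps counted for the class: a median correction of -0.8 kcal/mol, four in five between -1.0 kcal/mol and -0.7 kcal/mol; this step's correction lies inside that range. Once 0.8 kcal/mol was taken off, the electronic barrier came within the margin, 0.2 kcal/mol, of the barrier in free energy in at least four of five counted steps; estimate a further step likewise. Here: 0.3 kcal/mol with the median correction, 0.3 kcal/mol by the calculation: 0.0 kcal/mol apart, inside the margin.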